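Notes to self on `CC(C)[NH:7][C:4](=O)[CH2:1]O>>CC(C)[N:7]=[C:4]=O.O[CH3:1]`. Read the drawing before anything else. The reactant `CC(C)[NH:7][C:4](=O)[CH2:1]O` has N7 carrying an isopropyl group and H7. N7 is bonded to the carbonyl carbon C4. C4 is bonded to C1, a methylene carbon that also bears a hydroxyl group. The products are `CC(C)[N:7]=[C:4]=O` and `[CH3:1]O`. Between the two pictures N7-H7 breaks, C1-C4 breaks and C1-H7 forms. N7-C4 is drawn single in the reactant and rises to a double bond in the product. The reacting atoms N7, H7, C1 and C4 make a ring of four atoms at the transition state.

What would one expect from the structures alone? The forecaster reasoned that a hydrogen reaching over a tight four-atom ring to a carbon without a lone pair should cost a great deal of energy. It reasoned that the hydroxyl group on C1 would help only slightly, and that the isopropyl group would be a spectator. The forecaster argued that C1 would have to swing away from C4 to aim its departing orbital at H7, so the carbon-carbon bond should be strongly stretched. It expected the hydrogen to sit between its two heavy atoms with the bond to nitrogen lengthened. The forecaster concluded that the carbon-carbon stretch would remove a greater share of bond order than the nitrogen-hydrogen stretch, so it expected C1-C4 to be further along than N7-H7.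

The saddle point and the energies are the RGD1 data set's: electronic energies at B3LYP-D3/TZVP in the gas phase, each side as the set optimised it, each molecule on its own. The set assigned the saddle point to this reaction with a trained classifier and reports no path followed from it at a DFT level. Bond orders (Wiberg, IAO basis) and IAO charges are ours, at B3LYP-D3(BJ)/def2-SVP on the set's geometries.

How long are the three bonds in the optimised saddle point? It shows C1-H7 at 1.39 Å and N7-H7 at 1.36 Å and C1-C4 at 1.94 Å at the transition state. For the bond to nitrogen, the forecast of 1.30 Å for N7-H7 came out 0.06 Å too short, which counts as a hit. The forecast of 2.05 Å for C1-C4 came out 0.11 Å too long, which counts as a hit.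

How far has each bond come? In shares of bond-order change, N7-H7 has made 63% of its change in bond order, and C1-C4 has made 53% of its change in bond order. For the new bond to carbon, C1-H7 has made 33% of its change in bond order. On the two bonds to hydrogen: N7-H7 is further along than C1-H7 at the transition state. The two breaking bonds side by side: the blind forecast that C1-C4 would be further along than N7-H7 at the transition state has the numbers leaning against it: they put N7-H7 ahead, though not by enough on every measure for a firm call. As for where the saddle point stands between the two sides, the transition state is central.

How high is the climb? The calculation finds a barrier above the reactant that comes to 86.3 kcal/mol. Against that number, the blind forecast of 85.0 kcal/mol for the barrier came out 1.3 kcal/mol too low, which counts as a hit. Comparing the two sides yields a 17.9 kcal/mol reaction energy. For the back reaction there is a reverse barrier above the separate products that comes to 68.3 kcal/mol.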